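How high is the barrier of the step `[H]/N=[C:8](/[N:7]=[N:3]/C)[C:6](C)(C)[CH3:4]>>C[C:6](C)=[CH2:4].C[NH:3][N:7]=[C:8]=N` at each of three levels of theory, and how far do those barriers differ from level to level?

C8 carries a nitrogen that bears one hydrogen, and it is bonded to N7. N7 is double-bonded to N3, which bears a methyl group. C8 also holds C6, the central carbon of a tert-butyl group; C4 is one of its three methyl carbons, and H4 is one of the hydrogens on C4. Comparing the two sides of the reaction, H4 ends on N3, so N3-H4 forms and C4-H4 breaks. C6-C8 breaks in the same step, and the molecule comes apart. C6-C4 rises to a double bond in the alkene. In the other fragment, C8-N7 rises to a double bond and N7-N3 drops to a single bond. At the saddle point the reacting atoms N3, H4, C4, C6, C8 and N7 form a ring of six atoms.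

The saddle point and the minima on both sides were optimised at B3LYP-D3(BJ)/def2-SVP. The levels M06-2X/def2-TZVP and ωB97M-V/def2-TZVP are single points on those geometries. Two questions stay open: how high is the barrier at each level, and how far does each single point lie from the geometry's own level?

For the energies, unless something else is named, an energy here is an electronic energy at B3LYP-D3(BJ)/def2-SVP in the gas phase, and a barrier is counted from the minimum at the reactant end of the path. The calculation gives a barrier in electronic energy above the minimum at the reactant end of the path at B3LYP-D3(BJ)/def2-SVP in the gas phase that comes to 48.3 kcal/mol. The first single point yields a barrier in electronic energy above the minimum at the reactant end of the path at M06-2X/def2-TZVP//B3LYP-D3(BJ)/def2-SVP in the gas phase that comes to 57.7 kcal/mol. From the second single point comes a barrier in electronic energy above the minimum at the reactant end of the path at ωB97M-V/def2-TZVP//B3LYP-D3(BJ)/def2-SVP in the gas phase that comes to 60.3 kcal/mol.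

Now the reaction energies. The step comes with a 17.6 kcal/mol reaction energy in electronic energy between the minima at the two ends of the path at B3LYP-D3(BJ)/def2-SVP in the gas phase. Next stands a 21.5 kcal/mol reaction energy in electronic energy between the minima at the two ends of the path at M06-2X/def2-TZVP//B3LYP-D3(BJ)/def2-SVP in the gas phase. The third value is a 23.9 kcal/mol reaction energy in electronic energy between the minima at the two ends of the path at ωB97M-V/def2-TZVP//B3LYP-D3(BJ)/def2-SVP in the gas phase.

What remains is the second question, with the single points taken in the same order. For the first of them, in electronic energy in the gas phase, the change from B3LYP-D3(BJ)/def2-SVP to M06-2X/def2-TZVP//B3LYP-D3(BJ)/def2-SVP raises the barrier, counted from the minimum at the reactant end of the path, by 9.4 kcal/mol. For the second, in electronic energy in the gas phase, the change from B3LYP-D3(BJ)/def2-SVP to ωB97M-V/def2-TZVP//B3LYP-D3(BJ)/def2-SVP raises the barrier, counted from the minimum at the reactant end of the path, by 12.0 kcal/mol.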